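The reactant `C/[CH:5]=[C:2](\C)O[CH:8]1N[CH:7]1[NH2:6]` holds a three-membered ring made of C8, C7 and a ring nitrogen. C7 carries the exocyclic amino group, whose nitrogen is N6 and one of whose hydrogens is H6. C8 is bound to an ether oxygen, and that oxygen leads on to C2, a carbon with a methyl group and a double bond to C5; C5 in its turn bears a methyl group and one hydrogen. In the product `[H]/[N:6]=[CH:7]\N[CH:8]1O[C:2]1(C)[CH2:5]C` a different three-membered ring appears, built of C8, the oxygen and C2. Two bonds form and two bonds break as drawn. C8-C2 forms and C5-H6 forms. C8-C7 breaks and N6-H6 breaks. In the drawn structures C7-N6 rises to a double bond, and C2-C5 drops to a single bond. The reacting atoms H6, N6, C7, C8, C2 and C5 form a ring of six atoms at the transition state.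

From the structures alone, the forecaster reasoned that C7 lies between two nitrogen lone pairs, so that a positive charge developing there on stretching the ring bond would be stabilised. It reasoned that the carbon-carbon bond of the nitrogen ring is weak and should therefore be the one to move at the outset. The forecaster thought the amino hydrogen poorly acidic, so that its transfer to carbon should come only afterwards. The closure of the new oxygen ring was expected to trail in the same way. The forecaster pictured a saddle point lying toward the product side, with the ring opening expected to be essentially done and the hydrogen still in flight. The path was expected to pass through its single saddle in two distinct stages. The forecaster judged that exchanging one small ring for another would return little energy, and that the cyclic array would be awkward to reach, so the barrier should be high.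

Two conventions are needed for the path itself. For the energies, unless something else is named, an energy here is an electronic energy at B3LYP-D3(BJ)/def2-SVP in the gas phase, and a barrier is counted from the minimum at the reactant end of the path. For the bonds, charges are IAO charges and bond orders are Wiberg bond orders in the IAO basis.

On the climb the thing to look at is the pair of bonds being given up, set against the two contacts that replace them: 26% into the stretch of the path in which the bonds change, the electronic energy at B3LYP-D3(BJ)/def2-SVP in the gas phase stands at 43.1 kcal/mol above the minimum at the reactant end of the path; C5-H6 is 1.77 Å long (bond order 0.10), C8-C2 is 1.96 Å long (0.18), N6-H6 is 1.04 Å long (0.81), C8-C7 is 1.81 Å long (0.69). The position of the saddle point comes next, where the transition state lies at 45% of the stretch of the path in which the bonds change. Regarding that position, the blind forecast that the transition state would be late does not hold: judged by how far the bond changes have come, the transition state is central. The sequence of ring opening and hydrogen transfer is addressed by two markers: C8-C7 is half changed at 43% of the stretch of the path in which the bonds change, and N6-H6 is half changed at 48% of that stretch. On this sequence, the blind forecast that C8-C7 would change before N6-H6 along the path stays open: the calculation does not settle it. The forecast that the path would run in two stages does not hold: the path runs in one stage.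

The height of the saddle point is the remaining question. The calculation finds a barrier of 53.1 kcal/mol in electronic energy above the minimum at the reactant end of the path at B3LYP-D3(BJ)/def2-SVP in the gas phase. A single-point energy on the same geometry yields a barrier of 59.1 kcal/mol in electronic energy above the minimum at the reactant end of the path at ωB97M-V/def2-TZVP//B3LYP-D3(BJ)/def2-SVP in the gas phase. As to the height, the blind forecast of 44.0 kcal/mol for the barrier in electronic energy above the minimum at the reactant end of the path at B3LYP-D3(BJ)/def2-SVP in the gas phase was 9.1 kcal/mol too low.

What is left is the product end, where the new ring and the new bond to hydrogen can be inspected alongside the separations of the former partners: 98% into the stretch of the path in which the bonds change, the electronic energy at B3LYP-D3(BJ)/def2-SVP in the gas phase stands at 14.3 kcal/mol above the minimum at the reactant end of the path; C5-H6 is 1.09 Å long (bond order 0.87), C8-C2 is 1.54 Å long (0.93), N6-H6 is 1.75 Å long (0.07), C8-C7 is 2.18 Å long (0.04).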